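A: One drawing to start from: `C=[C:9]([CH:6]=[O:1])[N:4](C)N>>C=[C:9]1[O:1][CH:6]1[N:4](C)N`. The forecaster thought of a nitrogen migrating between two carbons, with the carbonyl oxygen closing onto the carbon left behind.

B: Read me the labels. What changes on paper, bond by bond?

A: N4 stands on C9 in the reactant and on C6 in the product. N4-C9 breaks and N4-C6 forms. C9-O1 forms as well, and C6-O1 drops to a single bond. The product has a ring of three atoms, O1, C6 and C9, and C9 keeps its methylene end as an exocyclic double bond.

B: What did the forecaster make of the two ends?

A: The forecaster reasoned that the open reactant would be stabilised by conjugation running from the nitrogen through the alkene into the carbonyl, a mistaken premise, since N4 and the carbonyl both stand on C9 and are only cross-conjugated. It reasoned that the small ring would lose that supposed conjugation and trade the carbonyl double bond for two single bonds. The forecaster expected a strongly uphill step, and it concluded that the transition state should lie late on the path.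

B: And the migrating nitrogen, how did the forecaster picture it?

A: The forecaster pictured N4 bridging the two carbons, with both partial bonds stretched beyond a normal single bond. A late transition state should make the forming bond slightly shorter than in a symmetric shift and the breaking bond slightly longer.

B: What height did that lead to?

A: The forecaster reasoned that the amino group on N4 could help a little but could not make up for the lost conjugation. It expected a barrier in the range of thermally forbidden-looking rearrangements that break conjugated frameworks.

B: Then to the calculation. What convention do the energies follow?

A: Energies are given in electronic energy at ωB97M-V/def2-TZVP//B3LYP-D3(BJ)/def2-SVP in the gas phase, unless something else is named, and a barrier is counted from the minimum at the reactant end of the path.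

B: How do the two ends of the path compare?

A: The step carries a reaction energy of 20.2 kcal/mol in electronic energy between the minima at the two ends of the path at ωB97M-V/def2-TZVP//B3LYP-D3(BJ)/def2-SVP in the gas phase.

B: And the climb?

A: The calculation gives an 87.7 kcal/mol barrier in electronic energy above the minimum at the reactant end of the path at ωB97M-V/def2-TZVP//B3LYP-D3(BJ)/def2-SVP in the gas phase. The blind forecast of 62.0 kcal/mol for the barrier in electronic energy above the minimum at the reactant end of the path at ωB97M-V/def2-TZVP//B3LYP-D3(BJ)/def2-SVP in the gas phase was 25.7 kcal/mol too low.

B: Now the geometry. Where does N4 stand relative to C6?

A: The optimised structure has an N4-C6 distance of 1.53 Å at the transition state, and the path ends with an N4-C6 distance of 1.38 Å at the product end of the path. The blind forecast of 1.95 Å for N4-C6 at the transition state was 0.42 Å too long.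

B: And on the side of C9?

A: The path starts with an N4-C9 distance of 1.42 Å at the reactant end of the path and arrives at an N4-C9 distance of 2.14 Å at the transition state. The forecast of 2.00 Å for N4-C9 was 0.14 Å too short, which counts as a hit.

B: What about the oxygen closing the ring?

A: C9-O1 comes in at a C9-O1 distance of 2.20 Å, and the path closes with a C9-O1 distance of 1.34 Å at the product end of the path.

B: Distances are one measure. What about the electrons in those bonds?

A: By bond order is meant the Wiberg bond order in the IAO basis, by charge the IAO charge, at B3LYP-D3(BJ)/def2-SVP. The transition state carries an N4-C6 bond order of 0.78 at the transition state and an N4-C9 bond order of 0.37. On the oxygen side stand a C9-O1 bond order of 0.34 and a C6-O1 bond order of 1.23.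

B: Put the two new bonds side by side for me.

A: The bond order of N4-C6 at the transition state, 0.78, is larger than that of C9-O1, 0.34.

B: And the charges on the oxygen, from one end to the saddle point?

A: O1 starts with a charge of -0.39 e on O1 at the reactant end of the path and carries a charge of -0.59 e on O1 at the transition state in the crossing region of the path.

B: How far has each bond come, as a share of its whole change?

A: N4-C6 has made 67% of its change in bond order, and N4-C9 has made 65% of its change in bond order. C9-O1 has made 28% of its change in bond order. At the transition state, N4-C6 is further along than C9-O1, and N4-C9 is further along than C9-O1 at the transition state.

B: And the overall position on the path?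

A: The calculation assigns a synchronicity of 0.76 at the transition state. The three forming and breaking bonds have made 53% of their change in bond order on average at the transition state. The blind forecast that the transition state would be late does not hold: the transition state is central.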